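`FC(F)(F)[C:4]([CH:7]=[C:9]=[O:3])=[O:6].FC(F)[CH:1]=[O:5]`

Bonds to make: O6-C1 and C9-O5, both in the step `FC(F)(F)[C:4]([CH:7]=[C:9]=[O:3])=[O:6].FC(F)[CH:1]=[O:5]>>FC(F)[C@@H:1]1[O:6][C:4](C(F)(F)F)=[CH:7][C:9](=[O:3])[O:5]1`. Nothing drawn breaks outright; the other changes are bonds shifting between double and single.

As drawn, from left to right, this step is a [4+2] cycloaddition of an alpha-oxoketene with a carbonyl compound to a 1,3-dioxin-4-one.

Reading the left side. One molecule is `[O:3]=[C:9]=[CH:7][C:4](=[O:6])C(F)(F)F`. C4 carries the trifluoromethyl group and a double bond to O6, and it is joined to C7. C7 is double-bonded to C9, and C9 is double-bonded to O3, so C7, C9 and O3 make up the ketene end. The other molecule is `[O:5]=[CH:1]C(F)F`. C1 there carries the difluoromethyl group and a hydrogen, and it is double-bonded to O5.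

Reading the right side: `[O:3]=[C:9]1[CH:7]=[C:4](C(F)(F)F)[O:6][C@@H:1](C(F)F)[O:5]1`. The drawn product holds a six-membered ring. Going round it from C1: O6, C4, C7, C9, O5, and back to C1. So O6 ends up bound to C1 and C4, and O5 ends up bound to C1 and C9. O3 stays outside the ring as the carbonyl oxygen on C9.

Bookkeeping for the rest: C4-C7 rises to a double bond. O6-C4 drops to a single bond. C7-C9 drops to a single bond. C1-O5 drops to a single bond.

What I want from the path: the place of the transition state, and the order of the two new bonds.

Energies are given in electronic energy at B3LYP-D3(BJ)/def2-SVP in the gas phase, unless something else is named, and a barrier is counted from the complex of the two partners. Charges are IAO charges and bond orders are Wiberg bond orders in the IAO basis.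

For the atoms to watch, take O6 with C1 and C9 with O5: at 26% of the stretch of the path in which the bonds change the electronic energy at B3LYP-D3(BJ)/def2-SVP in the gas phase is 3.2 kcal/mol above the complex of the two partners, with O6-C1 at 2.23 Å (bond order 0.12), C9-O5 at 2.27 Å (0.11).

Where does the transition state lie? The transition state comes at 46% of the stretch of the path in which the bonds change.

How far have the two forming bonds got at that point? The two forming bonds have made 24% of their change in bond order at the transition state, on average: by that measure (under 40% early, over 60% late) it is early; where it lies on the way, in per cent of the stretch, is another measure.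

In the calculation the climb comes out as a 4.1 kcal/mol barrier in electronic energy above the complex of the two partners at B3LYP-D3(BJ)/def2-SVP in the gas phase. Alongside it comes a 7.9 kcal/mol barrier in electronic energy above the complex of the two partners at ωB97M-V/def2-TZVP//B3LYP-D3(BJ)/def2-SVP in the gas phase.

The path runs in one stage.

Do O6-C1 and C9-O5 change together or one after the other? Along the path O6-C1 and C9-O5 change together.

Same atoms again, O6 with C1 and C9 with O5: at 97% of the stretch of the path in which the bonds change the electronic energy at B3LYP-D3(BJ)/def2-SVP in the gas phase is 17.7 kcal/mol below the complex of the two partners, with O6-C1 at 1.49 Å (bond order 0.85), C9-O5 at 1.43 Å (0.90).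

At 97% of that stretch the path is not yet at its end: the energy there lies 6.3 kcal/mol above the minimum at the product end of the path. The calculation gives a reaction energy in electronic energy between the minima at the two ends of the path at B3LYP-D3(BJ)/def2-SVP in the gas phase that comes to -24.0 kcal/mol.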